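`FC(F)(F)[C:6]#[N+:9][O-:3].O=C1CCC[CH:5]=[C:2]1Cl`

Student: When the trifluoromethyl nitrile oxide adds to the chlorocyclohexenone, what actually happens to the bonds along the way, and where does the top of the hill sit?

Tutor: Begin with the bonds themselves. C6-C5 forms and O3-C2 forms; those are the two new links. The partners are `FC(F)(F)[C:6]#[N+:9][O-:3]` and `O=C1CCC[CH:5]=[C:2]1Cl`, and what comes out is `O=C1CCC[C@@H:5]2[C:6](C(F)(F)F)=[N:9][O:3][C@:2]12Cl`. Read the labels off the drawings. C6 is the carbon that carries the trifluoromethyl group, N9 is the nitrogen next to it, and O3 is the terminal oxygen with the formal negative charge. In the ring ketone, C2 carries the chlorine and is joined to the carbonyl carbon, while C5 is the other alkene carbon and carries a hydrogen. As the new links are made, C6-N9 drops to a double bond and C5-C2 drops to a single bond. The reacting atoms C6, N9, O3, C2 and C5 form a ring of five atoms. C2 and C5 also stay members of the carbocycle that holds the ketone, so the product is bicyclic.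

That leaves three questions. How high is the climb? Where along the path does the top lie? Do the two new bonds change together or one after the other?

Two conventions are needed for the walk along the path. For the energies, what follows is electronic energy at B3LYP-D3(BJ)/def2-SVP in the gas phase wherever nothing else is named, with each barrier counted from the complex of the two partners. For the bonding, charges are IAO charges and bond orders are Wiberg bond orders in the IAO basis.

Now look at the two gaps that have to close, carbon to carbon and oxygen to carbon, near the reactant end. In the computed path, at 4% of the stretch of the path in which the bonds change the electronic energy at B3LYP-D3(BJ)/def2-SVP in the gas phase is 9.7 kcal/mol above the complex of the two partners, with C6-C5 at 2.42 Å (bond order 0.09), O3-C2 at 2.75 Å (0.04).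

Next comes the top. As for its place, the transition state comes at 25% of the stretch of the path in which the bonds change. The calculation finds a barrier of 14.3 kcal/mol in electronic energy above the complex of the two partners at B3LYP-D3(BJ)/def2-SVP in the gas phase. With the same geometry, the second method yields a barrier of 17.5 kcal/mol in electronic energy above the complex of the two partners at ωB97M-V/def2-TZVP//B3LYP-D3(BJ)/def2-SVP in the gas phase.

Past the top, keep your eye on the same two gaps and compare the carbon end of the dipole with its oxygen end. In the middle region, at 49% of the stretch of the path in which the bonds change the electronic energy at B3LYP-D3(BJ)/def2-SVP in the gas phase is 4.2 kcal/mol above the complex of the two partners, with C6-C5 at 1.73 Å (bond order 0.77), O3-C2 at 2.36 Å (0.34).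

You can read for yourself from those two points what each gap has done. What remains is the question of sequence for the two new bonds, carbon-carbon against oxygen-carbon. On that, along the path O3-C2 lags behind C6-C5.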